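The 3-furyl member is drawn as `C/[N:6]=[C:8](C)/[CH:4]=[C:7](/C)[O:2][C:5](=O)c1ccoc1>>C[N:6](/[C:8](C)=[CH:4]\[C:7](C)=[O:2])[C:5](=O)c1ccoc1`, and the cyanomethyl member as `C/[N:6]=[C:8](C)/[CH:4]=[C:7](/C)[O:2][C:5](=O)CC#N>>C[N:6](/[C:8](C)=[CH:4]\[C:7](C)=[O:2])[C:5](=O)CC#N`. As drawn, from left to right, either reaction is a 1,5-shift of an acyl group from oxygen to nitrogen.

The single change between the two structures is the group on C5, the acyl carbon: a 3-furyl group in the 3-furyl member, a cyanomethyl group in the cyanomethyl member. The 3-furyl group is a five-membered furan ring with one ring oxygen, joined to the carbonyl carbon through a ring carbon. The cyanomethyl group is a methylene carbon that bears a cyano group. All other atoms are common to both members. Each reactant is an enol ester: O2 links C5 to C7, and C7 carries a methyl group and is double-bonded to C4. C4 bears one hydrogen and is joined to C8, which carries a methyl group and is double-bonded to N6, the imine nitrogen; N6 carries a methyl group of its own. The chain O2, C7, C4, C8, N6 runs from the oxygen that holds the acyl group to the nitrogen that receives it. In both reactions N6-C5 forms and O2-C5 breaks. C7-O2 rises to a double bond, C8-C4 rises to a double bond, N6-C8 drops to a single bond and C4-C7 drops to a single bond. The varied group stands directly on C5, the atom at which the acyl group changes partners, and its own bond to C5 stays as drawn. Each product is a ketone at C7 and an amide at N6: N6 carries its methyl group, C8 and the acyl group, and C8 is double-bonded to C4.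

The geometries come from B3LYP-D3(BJ)/def2-SVP for both levels; both members' barriers are counted from the reactant at its lowest located minimum; a gap is called only where it is larger than 1.0 kcal/mol; the barriers are given in electronic energy, in the gas phase. At B3LYP-D3(BJ)/def2-SVP one finds a barrier of 6.8 kcal/mol for the 3-furyl member and of 2.5 kcal/mol for the cyanomethyl member, a gap of 4.3 kcal/mol with the cyanomethyl member as the lower. At ωB97M-V/def2-TZVP, the 3-furyl member has a barrier of 8.1 kcal/mol and the cyanomethyl member one of 3.7 kcal/mol; the cyanomethyl member's is the lower by 4.4 kcal/mol. From B3LYP-D3(BJ)/def2-SVP to ωB97M-V/def2-TZVP the 3-furyl member's barrier moves by +1.3 kcal/mol and the cyanomethyl member's by +1.2 kcal/mol; the gap, the cyanomethyl member's barrier less the 3-furyl member's, goes from -4.3 kcal/mol to -4.4 kcal/mol: a move of 0.1 kcal/mol. Taking the counted pairs of the class together, 171 pairs of 150 reactions, the same change of level moves a barrier by 2.8 kcal/mol in the median and a pair's gap by 0.5 kcal/mol, sizes without sign; eight of ten gaps move by 1.2 kcal/mol or less; taken over the 103 pairs whose gap is called at B3LYP-D3(BJ)/def2-SVP: the same order at ωB97M-V/def2-TZVP in 93, the other order in none, too close to call in 10; this pair is one of those counted. Where a further pair of the class comes in, take the gap at B3LYP-D3(BJ)/def2-SVP as the estimate of the gap at ωB97M-V/def2-TZVP, usually to within 1.2 kcal/mol; a single barrier is another matter: its median move, 2.8 kcal/mol, is at least twice the gap's, 0.5 kcal/mol; how true either level is lies outside these numbers. For this pair the gap's move is 0.1 kcal/mol: within the 1.2 kcal/mol that covers eight cases of ten; the order of the two holds, with the cyanomethyl member the lower at B3LYP-D3(BJ)/def2-SVP as at ωB97M-V/def2-TZVP.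

How often such an estimate holds was counted on some computed cases of the class; for further cases it may hold less often.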